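What changes in this ring when its nitrogen leaves, and how do I read the barrier of the step?

Let us take the drawing and look at what sits on and beside the reacting atoms: `COc1ccccc1[C:8]1=[CH:1][C@H:9](C)[N:4]=[N:6][CH2:5]1>>COc1ccccc1[C:8](/[CH:1]=[CH:9]\C)=[CH2:5].[N:4]#[N:6]`.

As drawn, from left to right, this step is a retro-Diels-Alder loss of dinitrogen from a 3,6-dihydropyridazine to a diene.

The reactant is a six-membered ring of four carbons and two nitrogens. N4 and N6 are neighbours, joined by a double bond. N4 is bonded to C9, which carries a methyl group and a hydrogen and is the one stereocentre of the molecule. N6 is bonded to C5, a methylene carbon with two hydrogens. C9 is also bonded to C1, which bears one hydrogen, and C1 is joined to C8 by a double bond. C8 is bonded to C5 and bears the substituent of the ring, a phenyl group with a methoxy group ortho to the point of attachment.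

Now the changes. C9-N4 breaks and C5-N6 breaks. N6-N4 rises to a triple bond, and the two nitrogens leave as dinitrogen. C1-C8 drops to a single bond. C9-C1 rises to a double bond, drawn cis, with the methyl group and C8 on the same side. C8-C5 rises to a double bond, with C5 as a methylene end of the open-chain diene.

A solvent model enters by single points alone, on the geometries optimised in the gas phase; a barrier is counted from the reactant at its lowest located minimum; every barrier here is an electronic energy at B3LYP-D3(BJ)/def2-SVP.

From the gas phase to a conductor-like polarizable continuum model of acetonitrile this step's barrier goes from 16.2 kcal/mol to 17.9 kcal/mol: a change of +1.7 kcal/mol.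

Taking the 345 counted steps of the class together, the median of the shifts is +1.9 kcal/mol, and +0.8 kcal/mol to +2.3 kcal/mol is the span of eight in ten; this step belongs to those counted and lies within that span.

Where a further step of this class comes in, add 1.9 kcal/mol to its barrier in the gas phase to estimate the one in the conductor-like model of acetonitrile, plus or minus 1.1 kcal/mol (so far does the span reach from its median); what the margin covers is the shift's spread among the counted steps, not a model's error; with 1.1 kcal/mol of margin on 1.9 kcal/mol, eight cases of ten share the sign of the shift, while its size runs from +0.8 kcal/mol to +2.3 kcal/mol.

On the present step 16.2 kcal/mol plus 1.9 kcal/mol comes out at 18.1 kcal/mol; in the conductor-like model of acetonitrile the calculation finds 17.9 kcal/mol, a distance of 0.2 kcal/mol, inside the margin; had nothing been added, 1.7 kcal/mol would lie between the two.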